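Which bonds have to be made and broken in `CCC[C:9]1([N+:3](C)(C)[O-:5])CC[CH2:1]1>>CCC[C:9]1=[CH:1]CC1.C[N:3](C)[OH:5]`? As drawn, from left to right, this step is a Cope elimination. Three drawn bonds answer the question: H1-O5 forms, H1-C1 breaks and C9-N3 breaks. And C1-C9? It is drawn single on the left, and it rises to a double bond on the right.

What is the molecule on the left? The reactant `CCC[C:9]1([N+:3](C)(C)[O-:5])CC[CH2:1]1` is an amine oxide built on a four-membered carbon ring. Where does the nitrogen stand? N3 hangs on the ring carbon C9, which carries a propyl chain and no hydrogen. N3 bears the formal positive charge, and O5, its oxygen, bears the formal negative charge. C1 stands next to C9 in the ring, and it is a methylene carbon with H1 as one of its two hydrogens.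

What comes out on the right? There are two molecules. The first product, `CCC[C:9]1=[CH:1]CC1`, is a cyclobutene with the propyl chain on C9 and one hydrogen on C1. The second, `C[N:3](C)[OH:5]`, is a hydroxylamine with two methyl groups on N3 and with the former H1 on O5. Neither product carries a formal charge.

In this class one molecule becomes two; the geometries, the harmonic frequencies and the energies all come from one level, B3LYP-D3(BJ)/def2-SVP in the gas phase; each reaction energy is the difference between the separate, relaxed molecules of the two sides: what the product side has, less what the reactant side has; free energies are for ideal gases at 298.15 K, each species at 1 atm; the entropy term of a correction is minus that temperature times the change of entropy, so a loss of entropy gives it a plus sign. This step has an electronic reaction energy of 10.1 kcal/mol; in free energy it stands at -8.1 kcal/mol: a correction of -18.2 kcal/mol. The entropy term alone comes to -15.2 kcal/mol: two molecules move and turn freely where one did, and what was vibration is now free motion; beside the entropy term stands -3.0 kcal/mol of zero-point energy and thermal enthalpy. Class aside, over 8,900 computed steps in which one molecule becomes two, none larger than 27 non-hydrogen atoms, the middle one of the corrections is -15.2 kcal/mol; four in five stay between -17.1 kcal/mol and -13.4 kcal/mol; where no class is known, the rule by the count of molecules serves: take 15.2 kcal/mol off the electronic reaction energy and keep a margin of 1.9 kcal/mol. The margin is too narrow for some kinds of splitting, though, which take off about 18 kcal/mol. Within the class, over 86 counted steps, the correction has its median at -17.2 kcal/mol; -18.5 kcal/mol to -16.3 kcal/mol holds four of five; this step's own correction lies inside that range. With the class known, take 17.2 kcal/mol off a further step's electronic reaction energy to get the one in free energy, with a margin of 1.3 kcal/mol, that range's farthest reach from its median, which covers at least four in five of the counted steps; both margins are on the correction between the two kinds of energy, neither on the level's own error. For this step the count of molecules alone leads to -5.1 kcal/mol, the calculation to -8.1 kcal/mol: a gap of 3.0 kcal/mol, outside the count's margin of 1.9 kcal/mol. With the class known, 10.1 kcal/mol less 17.2 kcal/mol comes to -7.1 kcal/mol, which leaves 1.0 kcal/mol to the computed -8.1 kcal/mol, inside the class's margin of 1.3 kcal/mol; here the class's rule comes nearer.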